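One step at a time. I start at the reactant end of the path, where I have two molecules and every bond stands as drawn. The reaction is `COC(=O)[CH:1]=[N+:9]=[N-:4].O=C(C(F)(F)F)[C:3]1=[CH:6]CCC1>>COC(=O)[C@@H:1]1[N:9]=[N:4][C@H:6]2CCC[C@@:3]12C(=O)C(F)(F)F`. As drawn, from left to right, this step is a 1,3-dipolar cycloaddition of a diazo compound to an alkene.

I read the diazo compound. C1 carries one hydrogen and the ester group. C1 is doubly bonded to N9, and N9 is doubly bonded to N4. N9 holds the formal plus charge and N4 the formal minus charge. N4 is the terminal atom of that chain. I commit to that reading.

Now the alkene. Its ring holds five carbons and one double bond. C3 and C6 are the two ends of that double bond. C3 carries the ketone carbonyl, and the carbonyl carbon carries the trifluoromethyl group. C6 carries one hydrogen.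

Next I compare the two sides of the drawing. Two bonds form: C1-C3 and N4-C6. C1-N9 drops to a single bond. C3-C6 drops to a single bond. The new ring runs through C1, C3, C6, N4 and N9, and back to C1. C3 and C6 also stay in the carbon ring, so the two rings share the C3-C6 edge. C3 carries four carbon neighbours in the drawn product.

That is all the drawing tells me. The rest needs numbers, so I fix the terms now. Energies are given in electronic energy at B3LYP-D3(BJ)/def2-SVP in the gas phase and a barrier is counted from the complex of the two partners, unless something else is named. For the bonds, by bond order is meant the Wiberg bond order in the IAO basis.

Where does the transition state lie? The transition state is reached at 44% of the stretch of the path in which the bonds change. I put my eye on C1 and C3, and on N4 and C6, at that spot. 44% into the stretch of the path in which the bonds change, the electronic energy at B3LYP-D3(BJ)/def2-SVP in the gas phase stands at 20.1 kcal/mol above the complex of the two partners; C1-C3 is 2.32 Å long (bond order 0.31), N4-C6 is 2.00 Å long (0.45).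

How high is the climb to it? The calculation gives a 20.1 kcal/mol barrier at B3LYP-D3(BJ)/def2-SVP in the gas phase, in electronic energy, above the complex of the two partners. Beside it stands a 22.1 kcal/mol barrier at ωB97M-V/def2-TZVP//B3LYP-D3(BJ)/def2-SVP in the gas phase, in electronic energy, above the complex of the two partners.

How much of their change in bond order have the two forming bonds made at that point? At the transition state the two forming bonds stand, on average, at 39% of their change in bond order; under 40% counts as early and over 60% as late, so it is early; the per cent of the stretch measures something else, the place on the way. For the whole path, along the path the bonds change in one stage.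

What do C1-C3 and N4-C6 show at a point past the transition state? 77% into the stretch of the path in which the bonds change, the electronic energy at B3LYP-D3(BJ)/def2-SVP in the gas phase stands at 6.2 kcal/mol above the complex of the two partners; C1-C3 is 1.98 Å long (bond order 0.67), N4-C6 is 1.62 Å long (0.86). The point at 77% of that stretch is not the path's end: its energy stands 22.5 kcal/mol above the minimum at the product end of the path. The step has a -16.3 kcal/mol reaction energy at B3LYP-D3(BJ)/def2-SVP in the gas phase, in electronic energy, between the minima at the two ends of the path. With the geometries unchanged, a better level, ωB97M-V/def2-TZVP, gives this step a reaction energy of -24.9 kcal/mol.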